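`O=[S:1]1(=O)[CH2:2][CH:7]=[C:4](c2ncco2)[C@@H:9]1c1ccccc1>>O=[S:1]=O.c1ccc(/[CH:9]=[C:4](/c2ncco2)[CH:7]=[CH2:2])cc1`

`O=[S:1]1(=O)[CH2:2][CH:7]=[C:4](C(F)(F)F)[C@@H:9]1c1ccccc1>>O=[S:1]=O.FC(F)(F)/[C:4]([CH:7]=[CH2:2])=[CH:9]/c1ccccc1`

The two reactions shown share their class: either one, taken from left to right as drawn, is a cheletropic loss of sulfur dioxide from a 3-sulfolene to a diene.

Same in both: the left-hand side is one five-membered ring of S1, C2, C7, C4 and C9, closed from C9 back to S1, with two oxygens on S1, a phenyl group on C9 and a double bond between C7 and C4. The right-hand side of each has two molecules: sulfur dioxide, which is S1 with its two oxygens, and an open-chain diene with the carbon chain C2, C7, C4, C9 and the phenyl group on C9. Bond changes, identical for both members: C2-S1 breaks and C9-S1 breaks, so S1 has no carbon neighbour on the right and the ring is gone. C2-C7 rises to a double bond, C4-C9 rises to a double bond, and C7-C4 drops to a single bond. The one group that differs sits on C4. In the oxazol-2-yl member it is an oxazole ring, joined to C4 through the ring carbon between its oxygen and its nitrogen; in the trifluoromethyl member it is a carbon carrying three fluorines. On the left-hand side it stands on a ring carbon joined to C7 and C9, and C9 is bonded to S1. On the right-hand side it stands on an inner carbon of the diene, between C7 and C9. In both members, then, the group is directly on an atom whose bonds change.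

Both reaction energies are defined alike: the difference between the separate, relaxed molecules of the two sides, with the left-hand side subtracted; the four reaction energies are electronic energies, computed for the gas phase; two reaction energies within 1.0 kcal/mol of each other are too close to call; otherwise the more negative one is named as the lower; reactants and products keep the structures optimised at B3LYP-D3(BJ)/def2-SVP, at whichever level their energy is computed.

For the reaction energy at M06-2X/def2-TZVP the calculation returns 16.6 kcal/mol for the oxazol-2-yl member and 13.5 kcal/mol for the trifluoromethyl member: the trifluoromethyl member is lower in reaction energy by 3.1 kcal/mol.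

The oxazol-2-yl member has a reaction energy of 18.6 kcal/mol at ωB97M-V/def2-TZVP, the trifluoromethyl member one of 15.7 kcal/mol: a difference of 2.9 kcal/mol, and the trifluoromethyl member lies lower.

The difference, the trifluoromethyl member's reaction energy less the oxazol-2-yl member's, is itself a reaction energy: that of a formal exchange, the trifluoromethyl member's reaction run forwards and the oxazol-2-yl member's run backwards.

Putting ωB97M-V/def2-TZVP in place of M06-2X/def2-TZVP shifts the oxazol-2-yl member's reaction energy by +2.0 kcal/mol and the trifluoromethyl member's by +2.2 kcal/mol: the difference goes from -3.1 kcal/mol to -2.9 kcal/mol, a change of 0.2 kcal/mol.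

For 438 counted pairs from 294 reactions of the class, this change of level shifts a reaction energy by 0.9 kcal/mol and the difference within a pair by 0.2 kcal/mol, median sizes; in eight pairs out of ten the difference changes by at most 0.5 kcal/mol; 333 pairs can be ranked at M06-2X/def2-TZVP, and at ωB97M-V/def2-TZVP the ranking is unchanged in 314, reversed in none and lost, as too close, in 19; this pair was itself counted for the class.

If a further pair from the class is to be judged, take the difference at ωB97M-V/def2-TZVP to be its value at M06-2X/def2-TZVP: within 0.5 kcal/mol of that value eight times out of ten; the lower member stays the lower in 314 of 333 pairs that can be ranked; a difference changes by 0.2 kcal/mol in the median, a reaction energy on its own shifts by 0.9 kcal/mol: at least twice as much; the accuracy of either level is not what these counts test.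

Carried over unchanged, this pair's difference would be off by 0.2 kcal/mol, within the 0.5 kcal/mol allowed; and the trifluoromethyl member keeps the lower reaction energy from M06-2X/def2-TZVP to ωB97M-V/def2-TZVP.

How often such an estimate holds was counted on some computed cases of the class; for further cases it may hold less often.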